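Start with what sits on the reacting atoms. The starting ring `C[c:1]1[n:2][nH][c:9](C)[c:3]1C` has five members: two neighbouring nitrogens and three carbons, and each carbon carries a methyl group. C9 is bonded to the nitrogen that holds the hydrogen, to C3 and to its methyl group. N2 is the other nitrogen, the one with no hydrogen, and it is bonded to C1. C9 and N2 are the two neighbours of the N-H nitrogen, with no bond between them in the starting ring.

Both paths do the same thing on paper. C9-N2 forms, and that new bond cuts the ring across into two fused rings: a three-membered ring made of C9, N2 and the N-H nitrogen, and a four-membered ring made of C1, C3, C9 and N2. C9 ends up with four single bonds: to its methyl group, to C3 and to both nitrogens. Path 1 is written as `C[c:1]1[n:2][nH][c:9](C)[c:3]1C>>C[C:1]1=[C:3](C)[C@:9]2(C)N[N:2]12` and gives `C[C:1]1=[C:3](C)[C@:9]2(C)N[N:2]12`, with the configuration at C9 specified. Path 2 gives `C[C:1]1=[C:3](C)[C:9]2(C)N[N:2]12`, the same connectivity with the configuration at C9 left open. The name of the path and this descriptor are all that tell the two apart as drawn. The two paths are one and the same reaction, which gives both enantiomers, and any gap between their numbers comes only from the shapes of the structures computed, not from the hand or stereo mark drawn.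

What would one expect from the structures alone? The forecaster reasoned that the starting ring is flat and achiral, and that closing from one side or from the other should give the two mirror-image forms of one bicycle. It reasoned that the two transition states would then be mirror images as well, and that mirror images should have identical energies. The forecaster thought the three methyl groups could not tell the two sides apart. A gap between the barriers was expected to be numerical noise at the saddle points.

Now to the transition states, where on each path the reacting atoms C9 and N2 form a ring of three atoms with the spectator N-H nitrogen, while the changing bonds make the larger ring of C1, C3, C9 and N2. For the closing bond the calculation gives this comparison: C9-N2 at the transition state of path 1, 1.91 Å, and that bond at the transition state of path 2, 1.91 Å, are about the same. A note on terms comes next: by bond order is meant the Wiberg bond order in the IAO basis, at B3LYP-D3(BJ)/def2-SVP. On the position along the path, the calculation finds that the transition state is early in both paths.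

For the energies, barriers are counted from the minimum at the reactant end of the path; unless something else is named they are given in electronic energy, in the gas phase, at ωB97M-V/def2-TZVP//B3LYP-D3(BJ)/def2-SVP. On the two heights, the blind forecast that the two barriers would come out about the same holds: the barrier in electronic energy above the minimum at the reactant end of the path at ωB97M-V/def2-TZVP//B3LYP-D3(BJ)/def2-SVP in the gas phase on path 1, 101.6 kcal/mol, and that on path 2, 101.6 kcal/mol, are about the same. At the level of the geometry itself the calculation gives a 106.8 kcal/mol barrier in electronic energy above the minimum at the reactant end of the path at B3LYP-D3(BJ)/def2-SVP in the gas phase on path 1, and beside it stands a 106.8 kcal/mol barrier in electronic energy above the minimum at the reactant end of the path at B3LYP-D3(BJ)/def2-SVP in the gas phase on path 2. Looking at the product side, the calculation finds that the reaction energy in electronic energy between the minima at the two ends of the path at ωB97M-V/def2-TZVP//B3LYP-D3(BJ)/def2-SVP in the gas phase on path 1, 74.3 kcal/mol, and that on path 2, 74.3 kcal/mol, are about the same.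

That leaves the gap between the barriers. By the calculation, the barrier in electronic energy above the minimum at the reactant end of the path at ωB97M-V/def2-TZVP//B3LYP-D3(BJ)/def2-SVP in the gas phase of path 2 and that of path 1 lie 0.0 kcal/mol apart, which counts as about the same. There is no choice between them and no winner to name, since path 1 and path 2 are the same reaction.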